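`Fc1c(F)c(F)c([C:9]([CH:5]=[C:2]=[O:4])=[O:7])c(F)c1F.C1C[C:6](=[O:8])C1>>Fc1c(F)c(F)c([C:9]2=[CH:5][C:2](=[O:4])[O:8][C:6]3(CCC3)[O:7]2)c(F)c1F`

`Br[C:9]([CH:5]=[C:2]=[O:4])=[O:7].C1C[C:6](=[O:8])C1>>Br[C:9]1=[CH:5][C:2](=[O:4])[O:8][C:6]2(CCC2)[O:7]1`

One class holds both reactions shown: taken from left to right as drawn, either one is a [4+2] cycloaddition of an alpha-oxoketene with a carbonyl compound to a 1,3-dioxin-4-one.

The pentafluorophenyl member and the bromo member differ at one position: the group on C9 is a pentafluorophenyl ring in the pentafluorophenyl member and a bromine atom in the bromo member. On the left-hand side of each reaction stand two molecules. One is cyclobutanone, with C6 as its carbonyl carbon and O8 as its carbonyl oxygen. The other is an open-chain alpha-oxoketene: C9 carries the group and the carbonyl oxygen O7, C5 links C9 to the ketene carbon C2, and C2 carries O4. The right-hand side of each reaction holds one molecule, built on a six-membered ring of C9, C5, C2, O8, C6 and O7, with O4 as a carbonyl oxygen on C2 and with C6 as a spiro centre shared with the four-membered carbocycle from cyclobutanone. Two bonds are new on the right-hand side, in both members: O7-C6 forms and C2-O8 forms. No connection between two atoms of the left-hand side is gone. O7-C9 drops to a single bond, C5-C2 drops to a single bond, C6-O8 drops to a single bond, and C9-C5 rises to a double bond. On both sides the changed group stands on C9, an atom whose bonds change. C9 separates the group from O7, an end of the O7-C6 bond; C9 and C5 separate it from C2, an end of the C2-O8 bond.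

Structures are not part of the comparison: reactants and products are those optimised at B3LYP-D3(BJ)/def2-SVP for both levels; lower means more negative or less positive, and a lower member is named only where the two differ by more than 1.0 kcal/mol; a reaction energy is, for both members, the difference between the separate, relaxed molecules of the two sides, left-hand side subtracted from right-hand side; only the level changes; the reaction energies stay electronic and in the gas phase.

The reaction energies at B3LYP-D3(BJ)/def2-SVP are -31.1 kcal/mol (the pentafluorophenyl member) and -18.3 kcal/mol (the bromo member); the difference comes to 12.8 kcal/mol, and the lower value belongs to the pentafluorophenyl member.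

At B3LYP-D3(BJ)/def2-TZVP, -23.4 kcal/mol is computed as the reaction energy of the pentafluorophenyl member, -11.1 kcal/mol as that of the bromo member; the pentafluorophenyl member's reaction energy is the lower of the two, by 12.3 kcal/mol.

Run the bromo member's reaction forwards and the pentafluorophenyl member's backwards, on paper: the energy of that exchange is the bromo member's reaction energy less the pentafluorophenyl member's.

The pentafluorophenyl member's reaction energy shifts by +7.7 kcal/mol between B3LYP-D3(BJ)/def2-SVP and B3LYP-D3(BJ)/def2-TZVP; the bromo member's shifts by +7.2 kcal/mol; that takes the difference from +12.8 kcal/mol to +12.3 kcal/mol: a change of 0.5 kcal/mol.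

From 468 reactions of this class 824 pairs were formed and counted: a reaction energy shifts by 7.5 kcal/mol in the median, a difference by 0.5 kcal/mol (sizes only); eight in ten differences change by 1.0 kcal/mol at most; a lower member can be named at B3LYP-D3(BJ)/def2-SVP in 551 pairs: at B3LYP-D3(BJ)/def2-TZVP the same member is lower in 502, the other in none, and the call is too close in 49; that count includes this pair.

Looking ahead to the next pair of this class, carry the difference at B3LYP-D3(BJ)/def2-SVP over unchanged; eight times out of ten the difference at B3LYP-D3(BJ)/def2-TZVP lies within 1.0 kcal/mol of that; the ranking is kept in 502 of 551 ranked pairs; single reaction energies are shifted at least twice as much, 7.5 kcal/mol against 0.5 kcal/mol in the median; the 1.0 kcal/mol reflects how the differences scatter, not how accurate either level is.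

This pair's own difference changes by 0.5 kcal/mol between the two settings, within the rule's 1.0 kcal/mol; the ranking is the same both times: the pentafluorophenyl member lies lower at B3LYP-D3(BJ)/def2-SVP and at B3LYP-D3(BJ)/def2-TZVP.

How often such an estimate holds was counted on some computed cases of the class; for further cases it may hold less often.

B3LYP-D3(BJ)/def2-TZVP puts the reaction energies too high: on the same geometries ωB97M-V/def2-TZVP gives -29.8 kcal/mol for the pentafluorophenyl member and -19.4 kcal/mol for the bromo member.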